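`C[N:7]=[N+:9]=[N-:6].CN(C)C(=O)[CH:2]=[CH2:3]>>CN(C)C(=O)[C@@H:2]1[N:6]=[N:9][N:7](C)[CH2:3]1`

`C[N:7]=[N+:9]=[N-:6].COC(=O)O[CH:2]=[CH2:3]>>COC(=O)O[C@H:2]1[N:6]=[N:9][N:7](C)[CH2:3]1`

One class holds both reactions shown: taken from left to right as drawn, either one is a 1,3-dipolar cycloaddition of an azide to an alkene.

Single change between the two: the group on C2. The dimethylcarbamoyl member has a dimethylcarbamoyl group there, attached through its carbonyl carbon; the methoxycarbonyloxy member has a methoxycarbonyloxy group, attached through an oxygen atom whose other bond goes to a carbonyl carbon. Left-hand side, both members: two separate molecules. One is the azide, a chain N7, N9, N6 with a methyl group on N7, a formal plus charge on N9 and a formal minus charge on N6. The other is the alkene, with the double bond C3-C2 and C3 as its methylene end. Right-hand side, both members: one molecule, a five-membered ring running C2, N6, N9, N7, C3 and back to C2. New in it are the bonds N7-C3 and N6-C2. Two bonds form, and the drawing shows none broken outright: C3-C2 drops to a single bond, and N7-N9 drops to a single bond. The formal charges are gone on the right. Note for later: C2 is itself an atom whose bonds change, and the group sits directly on it, on the left at one end of the double bond, on the right on a ring carbon bonded to N6 and C3.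

The four numbers rest on the structures optimised in the gas phase; a reaction energy is, for both members, the difference between the separate, relaxed molecules of the two sides, left-hand side subtracted from right-hand side; only the medium changes; the reaction energies stay electronic and at B3LYP-D3(BJ)/def2-SVP; two reaction energies within 1.0 kcal/mol of each other are too close to call; otherwise the more negative one is named as the lower.

In the gas phase, -31.4 kcal/mol is computed as the reaction energy of the dimethylcarbamoyl member, -29.0 kcal/mol as that of the methoxycarbonyloxy member, so that the dimethylcarbamoyl member lies 2.4 kcal/mol lower.

In a conductor-like polarizable continuum model of toluene the dimethylcarbamoyl member shows a reaction energy of -30.8 kcal/mol, the methoxycarbonyloxy member one of -29.7 kcal/mol: a difference of 1.1 kcal/mol, and the dimethylcarbamoyl member lies lower.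

On paper, the methoxycarbonyloxy member's reaction forwards and the dimethylcarbamoyl member's backwards add up to an exchange, whose energy is the methoxycarbonyloxy member's reaction energy less the dimethylcarbamoyl member's.

Putting the conductor-like model of toluene in place of the gas phase shifts the dimethylcarbamoyl member's reaction energy by +0.6 kcal/mol and the methoxycarbonyloxy member's by -0.7 kcal/mol; the difference between the two changes by 1.3 kcal/mol, from +2.4 kcal/mol to +1.1 kcal/mol.

For 837 counted pairs from 758 reactions of the class, by size, reaction energies shift by 0.5 kcal/mol in the median and differences change by 0.3 kcal/mol; eight in ten differences change by no more than 0.7 kcal/mol; ranking is possible in the gas phase for 574 pairs: in the conductor-like model of toluene the ranking comes out the same in 541, opposite in none, too close to call in 33; the pairs counted for the class include this pair.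

Looking ahead to the next pair of this class, carry the difference in the gas phase over unchanged; eight times out of ten the difference in the conductor-like model of toluene lies within 0.7 kcal/mol of that; of the 574 ranked pairs the ranking survives in 541; for a single reaction energy the median shift is 0.5 kcal/mol: above a difference's 0.3 kcal/mol, yet under twice that; agreement between the two settings is counted; the accuracy of the continuum model is a separate matter.

The rule, applied to this pair, misses by 1.3 kcal/mol, outside the 0.7 kcal/mol allowed; the dimethylcarbamoyl member stays the lower member, in the gas phase and in the conductor-like model of toluene.

How often such an estimate holds was counted on some computed cases of the class; for further cases it may hold less often.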